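A: Let us read the drawing, `N[CH:5]([CH:2]=[O:6])[CH:7](N)[NH2:1]`. C5 bears an amino group and the aldehyde carbon C2, whose oxygen is O6. Next to C5 stands C7, which bears two amino groups; one of them is N1 with the hydrogen H1.

B: And the products?

A: `[H]/[N:1]=[CH:7]\N` and `N/[CH:5]=[CH:2]/[OH:6]`. So H1 changes its partner: N1-H1 breaks and O6-H1 forms. The carbon skeleton is cut, C7-C5 breaks. C7-N1 rises to a double bond, C5-C2 rises to a double bond, and C2-O6 drops to a single bond.

B: Six atoms then, H1, N1, C7, C5, C2 and O6, closing a ring at the transition state. What would one expect from the structures alone?

A: A forecaster who saw no number reasoned that the two nitrogens on C7 should support that carbon as its bond to C5 stretches. It reasoned that the amino group on C5 should likewise help the new double bond on the enol side. The forecaster expected these groups to bring the barrier below that of an all-carbon relative.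

B: And the timing?

A: The forecaster thought the hydrogen transfer would be the cheaper motion, since the hydrogen is light and the carbonyl oxygen should take it up readily. It reasoned that moving the hydrogen would weaken the carbon-carbon bond, so the hydrogen should be advanced while the skeleton would be only partly stretched. From this the forecaster expected a central transition state. It expected a single saddle within the ring, so the path should run in one stage.

B: Then let us walk the path. What do the words mean?

A: Two conventions. For the energies, unless something else is named, an energy here is an electronic energy at B3LYP-D3(BJ)/def2-SVP in the gas phase, and a barrier is counted from the minimum at the reactant end of the path. For the bonds, bond orders are Wiberg bond orders in the IAO basis and charges are IAO charges.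

B: Where do the three bonds that break or form stand at the start of the stretch?

A: In the calculation, 1% into the stretch of the path in which the bonds change, the electronic energy at B3LYP-D3(BJ)/def2-SVP in the gas phase stands at 11.1 kcal/mol above the minimum at the reactant end of the path; O6-H1 is 2.24 Å long (bond order 0.02), N1-H1 is 1.02 Å long (0.91), C7-C5 is 1.68 Å long (0.82).

B: Next I would look at H1 between its two partners, close behind the top.

A: There, 75% into that stretch the energy stands at 21.6 kcal/mol; O6-H1 is 1.24 Å long (bond order 0.42), N1-H1 is 1.27 Å long (0.46), C7-C5 is 2.56 Å long (0.11).

B: Where is the top itself?

A: The calculation says that the transition state lies at 69% of the stretch of the path in which the bonds change. On the position: the blind forecast that the transition state would be central holds: judged by how far the bond changes have come, the transition state is central.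

B: How do the two bonds of H1 relate?

A: The calculation finds that along the path N1-H1 and O6-H1 change together.

B: And the skeleton against the hydrogen?

A: On the sequence: the blind forecast that O6-H1 would change before C7-C5 along the path does not hold: along the path C7-C5 changes before O6-H1.

B: Is there any pause on the way?

A: On the shape of the path: the forecast that the path would run in one stage holds: along the path the bonds change in one stage.

B: How high is the climb?

A: The calculation gives a barrier of 22.8 kcal/mol in electronic energy above the minimum at the reactant end of the path at B3LYP-D3(BJ)/def2-SVP in the gas phase. On the same geometries the second method gives a barrier of 33.0 kcal/mol in electronic energy above the minimum at the reactant end of the path at ωB97M-V/def2-TZVP//B3LYP-D3(BJ)/def2-SVP in the gas phase.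

B: And the forecaster's figure?

A: On the height: the blind forecast of 33.0 kcal/mol for the barrier in electronic energy above the minimum at the reactant end of the path at B3LYP-D3(BJ)/def2-SVP in the gas phase came out 10.2 kcal/mol too high.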